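`O=[C:1]=[CH:9]F.COC(=O)OC[CH:4]=[O:6]>>COC(=O)OC[C@@H:4]1[C@H:9](F)[C:1](=O)[O:6]1`

`O=[C:1]=[CH:9]c1cccs1.COC(=O)OC[CH:4]=[O:6]>>COC(=O)OC[C@@H:4]1[C@H:9](c2cccs2)[C:1](=O)[O:6]1`

The two reactions drawn here belong to one class: read from left to right, each is a [2+2] cycloaddition of a ketene with a carbonyl compound to a beta-lactone.

The single change between the two reactions lies in the group on C9 of the ketene: a fluorine atom in the fluoro member, a 2-thienyl group in the 2-thienyl member. The 2-thienyl group is a five-membered ring of four carbons and one sulfur, attached through the ring carbon next to sulfur. C9 also carries one hydrogen and is doubly bonded to C1, and C1 is doubly bonded in turn to the ketene oxygen. The partner in both members is one aldehyde, `COC(=O)OC[CH:4]=[O:6]`: its carbonyl carbon C4 bears a hydrogen and a methylene group, its carbonyl oxygen is O6, and the methylene group is joined through oxygen to a methyl carbonate. In both members C9-C4 forms and C1-O6 forms. C9-C1 drops to a single bond, and C4-O6 drops to a single bond. The changed group sits directly on C9, an atom of the new C9-C4 bond. Each product is a beta-lactone, with a four-membered ring of three carbons and one oxygen. In that ring O6 is bonded to C1 and C4, C9 is bonded to C1 and C4, and C1 carries an exocyclic carbonyl oxygen. C4 bears the methylene carbonate side chain, C9 bears a hydrogen and the fluorine atom or the 2-thienyl group, and each of these two ring carbons has a defined configuration as drawn.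

The level and the medium stay the same throughout: B3LYP-D3(BJ)/def2-SVP, in the gas phase; at 1.0 kcal/mol or less a gap counts as too close to call; the zero of both barriers is the separated molecules; one set of geometries, from B3LYP-D3(BJ)/def2-SVP, serves both kinds of energy, and the harmonic frequencies come from there too; 298.15 K and 1 atm, ideal gas, are the conditions of the free energies; at the saddle point the two molecules move as one: of two molecules' translation and rotation only one molecule's is left, and the free energy counts that loss where the electronic energy does not.

For the fluoro member the barrier in electronic energy is 9.7 kcal/mol, for the 2-thienyl member it is 13.6 kcal/mol: the two lie 3.9 kcal/mol apart, and the fluoro member has the lower barrier.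

The fluoro member's barrier stands at 23.6 kcal/mol and the 2-thienyl member's at 29.1 kcal/mol in free energy, a gap of 5.5 kcal/mol with the fluoro member as the lower.

From electronic energy to free energy the fluoro member's barrier moves by +13.9 kcal/mol and the 2-thienyl member's by +15.5 kcal/mol; the 2-thienyl member's barrier less the fluoro member's makes a gap of +3.9 kcal/mol before the change and of +5.5 kcal/mol after, a move of 1.6 kcal/mol.

Taking the counted pairs of the class together, 461 pairs of 357 reactions, a single barrier moves by a median of 14.1 kcal/mol, the gap of a pair by a median of 0.3 kcal/mol, signs left aside; eight of ten gaps stay within 0.8 kcal/mol; 338 of the pairs have a gap that is called in electronic energy: in free energy the order is kept in 325 of these, turned round in none and too close to call in 13; the count takes in this pair too.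

Turning to a further pair of the class, the gap in electronic energy stands for the gap in free energy, give or take 0.8 kcal/mol in eight cases of ten; the barriers themselves move at least twice as far: 14.1 kcal/mol in the median against 0.3 kcal/mol; the 0.8 kcal/mol comes from the spread of the gaps' moves and says nothing of the error of the harmonic treatment.

This pair's gap moves by 1.6 kcal/mol, beyond the allowance of 0.8 kcal/mol; the fluoro member has the lower barrier in electronic energy and in free energy alike: the order holds.

How often such an estimate holds was counted on some computed cases of the class; for further cases it may hold less often.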